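Question: in the reaction `C[C:3](C(F)F)=[CH2:7].Clc1ccc([C:4](=[O:2])[O:5][OH:10])cc1>>C[C@@:3]1(C(F)F)[CH2:7][O:10]1.Clc1ccc([C:4]([OH:2])=[O:5])cc1`, what does exchanging the 4-chlorophenyl group on C4 of the peroxy acid for a 3-nitrophenyl group do to the barrier and to the transition state?

Answer. On C3 of the alkene `[CH2:7]=[C:3](C)C(F)F` sit a methyl and a difluoromethyl group, and C7 is a methylene end. In the peroxy acid `Clc1ccc([C:4](=[O:2])[O:5][OH:10])cc1`, C4 carries the aryl ring, O2 and O5; O5 is bonded to O10, and O10 to H10. The chlorine stands para to C4 on that ring, and the other member, `[O:2]=[C:4]([O:5][OH:10])c1cccc([N+](=O)[O-])c1`, has a nitro group meta to C4. C7-O10, C3-O10 and H10-O2 form, while O10-H10 and O10-O5 break. C7-C3 drops to a single bond, O5-C4 rises to a double bond and C4-O2 drops to a single bond. The ring substituent stands beyond C4, on no atom that gains or loses a bond.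

The forecaster pictured the peroxy acid as the electrophile, with negative charge building up on the departing carboxylate fragment. The forecaster reasoned that a group stabilising that charge would lower the barrier. The forecaster judged the nitro group a strong inductive withdrawer from the meta position, and it judged the chlorine substituent a much weaker one. It concluded that the 3-nitrophenyl peroxy acid should have the lower barrier. It expected the ring and the carbonyl to weaken the effect, and it still expected a definite gap between the two barriers.

The setting, unless another is named: electronic energy, ωB97M-V/def2-TZVP//B3LYP-D3(BJ)/def2-SVP, the gas phase; a barrier is measured from the separated molecules. On the direction of the effect, the blind forecast that the 3-nitrophenyl member would have the lower barrier holds: the barrier in electronic energy above the separated molecules at ωB97M-V/def2-TZVP//B3LYP-D3(BJ)/def2-SVP in the gas phase for the 3-nitrophenyl member, 22.9 kcal/mol, is lower than that for the 4-chlorophenyl member, 24.1 kcal/mol. The blind forecast of 1.5 kcal/mol for the gap by which the 3-nitrophenyl member would lie below the other, both barriers taken in electronic energy above the separated molecules at ωB97M-V/def2-TZVP//B3LYP-D3(BJ)/def2-SVP in the gas phase, came out 0.3 kcal/mol too large, which counts as a hit. In the calculation, the barrier in electronic energy above the separated molecules at ωB97M-V/def2-TZVP//B3LYP-D3(BJ)/def2-SVP in the gas phase of the 3-nitrophenyl member lies 1.2 kcal/mol below that of the 4-chlorophenyl member.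

The bond orders are of Wiberg's kind, in the IAO basis and the charges are IAO charges, at B3LYP-D3(BJ)/def2-SVP. Each bond now gets its own reading. The question opens at O10-O5, whose O5 is bonded to C4. The optimised structures have 2.05 Å for C7-O10 and 2.06 Å for C3-O10 and 1.57 Å for H10-O2 and 1.02 Å for O10-H10 and 1.83 Å for O10-O5 at the transition state of the 4-chlorophenyl member, and 2.07 Å for C7-O10 and 2.08 Å for C3-O10 and 1.60 Å for H10-O2 and 1.02 Å for O10-H10 and 1.82 Å for O10-O5 at the transition state of the 3-nitrophenyl member. Across the pair, the two members are about the same in the C7-O10 distance, the C3-O10 distance, the O10-H10 distance, the O10-O5 distance, the charge on C7, the charge on C3, the charge on O10, the charge on H10, the charge on O5 and the charge on O2, all at the transition state. Beside that list stands H10-O2, with an H10-O2 distance of 1.57 Å at the transition state of the 4-chlorophenyl member and an H10-O2 distance of 1.60 Å at the transition state of the 3-nitrophenyl member.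

On the peroxide side, O10-O5 is further along than H10-O2 at the transition state of the 4-chlorophenyl member, and at the transition state of the 3-nitrophenyl member, O10-O5 is further along than H10-O2. For the hydrogen, at the transition state of the 4-chlorophenyl member, H10-O2 and O10-H10 are about equally far along, and H10-O2 and O10-H10 are about equally far along at the transition state of the 3-nitrophenyl member. At the alkene, at the transition state of the 4-chlorophenyl member, C7-O10 and C3-O10 are about equally far along, and at the transition state of the 3-nitrophenyl member, C7-O10 and C3-O10 are about equally far along. Set against the hydrogen transfer, at the transition state of the 4-chlorophenyl member, C7-O10 is further along than H10-O2, and C7-O10 is further along than H10-O2 at the transition state of the 3-nitrophenyl member. Along the path, the transition state is early in both members.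

Where the step ends, the reaction energy in electronic energy between the separate, relaxed molecules of the two sides at ωB97M-V/def2-TZVP//B3LYP-D3(BJ)/def2-SVP in the gas phase for the 4-chlorophenyl member, -51.2 kcal/mol, and that for the 3-nitrophenyl member, -51.9 kcal/mol, are about the same. For comparison, the barrier in electronic energy above the separated molecules at B3LYP-D3(BJ)/def2-SVP in the gas phase for the 4-chlorophenyl member, 13.0 kcal/mol, is higher than that for the 3-nitrophenyl member, 11.8 kcal/mol.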